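Two azides meet one aldehyde, `C/[CH:6]=[CH:2]/C=O`. The trimethylsilyl member brings `C[Si](C)(C)[N:7]=[N+:3]=[N-:9]`, the methyl member `C[N:7]=[N+:3]=[N-:9]`. The group that differs sits on N7, a reacting atom: N7-C2 forms at one end of the azide and N9-C6 forms at the other. C2 carries the formyl group and C6 carries a methyl group of its own. N3 stands in the middle of the azide and forms no new bond.

What should that change do to the barrier? The forecaster reasoned that a methyl group on N7 would be small and a mild donor. It reasoned that a trimethylsilyl group would be much larger and would stand at the nitrogen that must approach C2. Silicon was thought to draw the lone pair of N7 toward itself. The forecaster argued that both effects would point the same way. The forecaster expected the methyl member to have the lower barrier, and it guessed a size for the gap.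

What follows is electronic energy at ωB97M-V/def2-TZVP on geometries from B3LYP-D3(BJ)/def2-SVP in the gas phase wherever nothing else is named, with each barrier counted from the separated molecules. The blind forecast that the methyl member would have the lower barrier holds: the barrier in electronic energy above the separated molecules at ωB97M-V/def2-TZVP//B3LYP-D3(BJ)/def2-SVP in the gas phase for the trimethylsilyl member, 21.0 kcal/mol, is higher than that for the methyl member, 19.4 kcal/mol. On the size of the gap, the blind forecast of 2.5 kcal/mol for the gap by which the methyl member would lie below the other, both barriers taken in electronic energy above the separated molecules at ωB97M-V/def2-TZVP//B3LYP-D3(BJ)/def2-SVP in the gas phase, came out 0.9 kcal/mol too large, which counts as a hit. The calculation finds that the barrier in electronic energy above the separated molecules at ωB97M-V/def2-TZVP//B3LYP-D3(BJ)/def2-SVP in the gas phase of the methyl member lies 1.6 kcal/mol below that of the trimethylsilyl member.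

What happens at the transition state, starting from the atom that bears the group? The bond orders are of Wiberg's kind, in the IAO basis and the charges are IAO charges, at B3LYP-D3(BJ)/def2-SVP. On N7 itself, the charge on N7 at the transition state of the trimethylsilyl member, -0.40 e, is more negative than that at the transition state of the methyl member, -0.17 e. At the other end of the azide, the charge on N9 at the transition state of the methyl member, -0.18 e, is more positive than that at the transition state of the trimethylsilyl member, -0.21 e.

And the two forming bonds, N7-C2 and N9-C6, with the carbons they reach? The two members are about the same in the mean share of their change in bond order that the two forming bonds have made, the charge on C2, the charge on C6 and the synchronicity, all at the transition state.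

Where does each step end? Each member closes a ring of five atoms, `C[C@@H]1N=NN([Si](C)(C)C)[C@H]1C=O` for the trimethylsilyl member and `C[C@H]1N=NN(C)[C@@H]1C=O` for the methyl member. The reaction energy in electronic energy between the separate, relaxed molecules of the two sides at ωB97M-V/def2-TZVP//B3LYP-D3(BJ)/def2-SVP in the gas phase for the methyl member, -28.2 kcal/mol, is lower than that for the trimethylsilyl member, -20.7 kcal/mol.

And at the level of the geometries? The barrier in electronic energy above the separated molecules at B3LYP-D3(BJ)/def2-SVP in the gas phase for the trimethylsilyl member, 14.1 kcal/mol, and that for the methyl member, 13.3 kcal/mol, are about the same.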